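The groups on the reacting atoms can be read straight off the drawing: `[CH:4]#[N+:7][NH-:9].CN(C)C(=O)[C:3](C)=[CH2:5]>>CN(C)C(=O)[C@@:3]1(C)[NH:9][N:7]=[CH:4][CH2:5]1`. The step drawn here, read from left to right, is a 1,3-dipolar cycloaddition of a nitrile imine to an alkene.

The nitrile imine `[CH:4]#[N+:7][NH-:9]` is the bare parent: three heavy atoms in a row, with two hydrogens as the only substituents. C4 carries one hydrogen and a triple bond to N7. N7 carries the formal plus charge and has nothing on it beyond its two neighbours. N9 carries the formal minus charge and one hydrogen.

The alkene `[CH2:5]=[C:3](C)C(=O)N(C)C` has two different ends. C5 is a plain methylene end, with two hydrogens and the double bond to C3. C3 is the substituted end: it carries a methyl group and the dimethylamide group, attached through the carbonyl carbon, which puts the amide carbonyl right next to a reacting atom. The amide nitrogen carries two methyl groups of its own.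

Two bonds form between the molecules. C4-C5 forms, joining the carbon end of the nitrile imine to the methylene end of the alkene. N9-C3 forms, joining the nitrogen end to the substituted end of the alkene. C5-C3 drops to a single bond. C4-N7, a triple bond as drawn, is a double bond in the product. At the saddle point C4, N7, N9, C3 and C5 make up a ring of five atoms.

The product `CN(C)C(=O)[C@:3]1(C)[CH2:5][CH:4]=[N:7][NH:9]1` is a neutral molecule with a new five-membered ring, and its stereocentre C3 bears the methyl group, the dimethylamide group, N9 and C5.

Gas phase, electronic energies, barriers from the separated molecules; the geometries come from B3LYP-D3(BJ)/def2-SVP. This step's barrier is 8.0 kcal/mol at M06-2X/def2-TZVP and 6.9 kcal/mol at ωB97M-V/def2-TZVP: it moves by -1.1 kcal/mol. That move has a median of -1.2 kcal/mol in its class (173 steps computed alike) and runs from -1.7 kcal/mol to -0.7 kcal/mol in eight of ten: this step lies inside that span. A next step of this class computed alike: its barrier at M06-2X/def2-TZVP plus the class's median, give or take 0.5 kcal/mol, is what to expect at ωB97M-V/def2-TZVP: it held in eight of ten or more of these steps. Held against this step: the sum, 6.8 kcal/mol, lies 0.1 kcal/mol from the barrier at ωB97M-V/def2-TZVP, 6.9 kcal/mol: inside the allowance.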